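Bonds to sort out in `C1=N[C@H:9]2C[C@H:3]2[O:6]1>>C1=N[CH2:9]C[C-:3]=[O+:6]1`: C9-H3 has to be made, C3-H3 and C3-C9 have to be broken. A class means here the same pattern of bonds that form, break or change their order, between the same elements; its members are steps of two public data sets, computed anew.

The reactant is a small neutral bicycle with no substituents, only hydrogens on its ring atoms. One ring is five-membered and runs through O6, C3, C9, the ring nitrogen and one other carbon. That other carbon bears one hydrogen, has a double bond to the nitrogen and a single bond to O6. The second ring is three-membered and all carbon: C3, C9 and an unlabelled methylene carbon, with the C3-C9 bond shared between the two rings.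

Now the reacting atoms as drawn. C3 has four neighbours: H3, O6, C9 and the methylene carbon. C9 has the ring nitrogen, C3, the methylene carbon and one hydrogen of its own. O6 sits between C3 and the carbon of the carbon-nitrogen double bond, and that double bond is drawn the same on both sides.

The step takes H3 off one carbon and puts it on the other: C3-H3 breaks and C9-H3 forms. C3-C9 breaks in the same step, and C3-O6 rises to a double bond. At the saddle point C3, C9 and H3 form a three-membered ring of reacting atoms, and C3-O6 lies outside it.

New in the product is a six-membered ring, with the three-membered ring gone. C9 bears two hydrogens, the former H3 among them. C3 bears none, has two neighbours and carries a formal negative charge, and O6 carries a formal positive charge.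

Gas phase, electronic energies, barriers from the minimum at the reactant end of the path; the geometries come from B3LYP-D3(BJ)/def2-SVP. From B3LYP/def2-SVP to B3LYP-D3(BJ)/def2-SVP this step's barrier goes from 63.3 kcal/mol to 62.6 kcal/mol: by -0.7 kcal/mol. Its class, 223 steps computed alike, has a median of -0.3 kcal/mol for that change, with eight of ten from -0.6 kcal/mol to +0.2 kcal/mol: this step lies under the lower end of that span. Between B3LYP/def2-SVP and B3LYP-D3(BJ)/def2-SVP the class's median move is small, -0.3 kcal/mol: on a next step of this class computed alike it is the allowance that counts: 0.5 kcal/mol around the barrier at B3LYP/def2-SVP with the median added, as in eight of ten or more of these steps. For this step the sum is 63.0 kcal/mol and the barrier at B3LYP-D3(BJ)/def2-SVP 62.6 kcal/mol: 0.4 kcal/mol apart, within the allowance; that allowance is the span's longer side: a step can lie beyond the nearer end of the span and within the allowance; without the median added the miss is 0.7 kcal/mol; this step is one of the 223 steps counted.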